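Picture yourself handed two drawings and nothing else. The forecaster thought first of a ring of six reacting atoms in which everything would change in one stroke. Let me set the drawings before you, and then we return to that reasoning.

The reactants are `C=C1C[N:1](N)/[C:2]1=[N:8]\[H]` and `[CH2:3]=[CH2:7]`, and the product is `C=C(C[N:1](N)[CH2:7][CH3:3])[C:2]#[N:8]`. Read the labels with me. In the first reactant N1 and C2 are neighbours in a four-membered ring, C2 carries a double bond to N8 outside the ring, and N8 carries H8. The second reactant is ethene, with C3 and C7 as its two carbon atoms. In the product the four-membered ring is gone. What has to happen between the drawings? C7-N1 forms and C3-H8 forms, N8-H8 breaks and N1-C2 breaks. The six atoms N1, C2, N8, H8, C3 and C7 make up the ring of the transition state. The product has an ethyl group on N1 and a cyano group made of C2 and N8.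

Now the reasoning from the drawings alone. The forecaster reasoned that opening the small ring, turning the imine into a nitrile and trading a nitrogen-hydrogen bond for a carbon-hydrogen bond would place the product below the reactants. From that driving force it expected a transition state that would be central, with the hydrogen only partly handed over. The forecaster pictured the old bond to hydrogen as somewhat stretched, and it expected the new bond to carbon to be long still. What about the height? The forecaster argued that ethene bears no polarising substituent, so that neither the attack of nitrogen on carbon nor the delivery of hydrogen would gain from stabilised charge. It thought that the amino group on the ring nitrogen would add little help. The forecaster judged that lining up six atoms while the ring opens would add to the cost, and it expected a high barrier on those grounds.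

What does the saddle point look like? The calculation gives C3-H8 at 1.57 Å and C7-N1 at 1.73 Å and N8-H8 at 1.21 Å and N1-C2 at 1.57 Å at the transition state. To say how much each bond has changed you need a measure: the charges are IAO charges and the bond orders are of Wiberg's kind, in the IAO basis, at B3LYP-D3(BJ)/def2-SVP on the data set's geometries. On the two forming bonds: C7-N1 has made 66% of its change in bond order at the transition state, and C3-H8 has made 36% of its change in bond order. On the two breaking bonds: N8-H8 has made 40% of its change in bond order, and N1-C2 has made 31% of its change in bond order. For the whole set, the four forming and breaking bonds have made 43% of their change in bond order on average. The calculation also gives a synchronicity of 0.82 at the transition state. Where does the charge sit in the ethene part? The calculation puts -0.55 e on C3 at the transition state and -0.14 e on C7.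

Now we need energies, and a convention for them: the level is B3LYP-D3/TZVP in the gas phase and the energies are given in electronic energy, unless something else is named; a barrier is counted from the separate reactants, each as the data set optimised it on its own. The RGD1 data set reports no path followed from this saddle point at a DFT level; it assigned the saddle point to this reaction with a trained classifier; the energies, at B3LYP-D3/TZVP, are the set's own, and the bond orders and charges are ours, at B3LYP-D3(BJ)/def2-SVP on the set's geometries. How high is the climb? The calculation gives a 51.1 kcal/mol barrier in electronic energy at B3LYP-D3/TZVP in the gas phase (above the separate reactants, each as the data set optimised it on its own). For the two sides of the equation it gives a reaction energy in electronic energy at B3LYP-D3/TZVP in the gas phase (between the molecules of the two sides, each as the data set optimised it on its own) that comes to -32.3 kcal/mol. For the way back it gives a reverse barrier in electronic energy at B3LYP-D3/TZVP in the gas phase (above the product as the data set optimised it on its own) that comes to 83.4 kcal/mol.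

That leaves the verdicts, item by item. On the height: the blind forecast of 39.0 kcal/mol for the barrier in electronic energy at B3LYP-D3/TZVP in the gas phase (above the separate reactants, each as the data set optimised it on its own) came out 12.1 kcal/mol too low. On the character of the saddle point: the blind forecast that the transition state would be central holds: the saddle point is central. On the new bond to hydrogen: the blind forecast of 1.48 Å for C3-H8 at the transition state came out 0.09 Å too short, which counts as a hit. On the old bond to hydrogen: the forecast of 1.24 Å for N8-H8 came out 0.03 Å too long, which counts as a hit.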